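Let us start with the bookkeeping. In `C=[CH:8][CH:9](N)[C:3](=O)[NH:4]C` the bond N4-C8 forms, C9-C8 breaks and N4-C3 breaks. What comes out of that? Two fragments: `N[CH:9]=[C:3]=O`, which keeps C9 and C3, and `C=[CH:8][NH:4]C`, in which the methylamino nitrogen N4 now sits on the vinyl carbon C8.

Look at where these atoms stand in the drawn reactant. C9 carries the amino group, the vinyl group through C8, and the amide carbon C3. C3 in turn holds the carbonyl oxygen and N4. So N4, C3, C9 and C8 make a chain, and the new bond joins the two ends of that chain. At the saddle point the reacting atoms form a ring of four atoms. In the drawn structures C9-C3 rises to a double bond.

You can read all of that off the structures. What you cannot read off them is the energy. How high is the barrier for this exchange? And how much does the number depend on the level that is asked? You need a convention for that: unless something else is named, an energy here is an electronic energy at B3LYP-D3(BJ)/def2-SVP in the gas phase, and a barrier is counted from the minimum at the reactant end of the path. The saddle point and the minima on both sides of it were optimised at that level, and every other level is a single point on those structures.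

Take the geometry's own level to begin with. For the step the calculation finds an 89.0 kcal/mol barrier in electronic energy above the minimum at the reactant end of the path at B3LYP-D3(BJ)/def2-SVP in the gas phase. The two minima are separated by a reaction energy of 39.3 kcal/mol in electronic energy between the minima at the two ends of the path at B3LYP-D3(BJ)/def2-SVP in the gas phase.

What happens when you leave out the dispersion term? You obtain an 89.5 kcal/mol barrier in electronic energy above the minimum at the reactant end of the path at B3LYP/def2-SVP//B3LYP-D3(BJ)/def2-SVP in the gas phase. Put as a shift, at B3LYP-D3(BJ)/def2-SVP, in electronic energy, the D3(BJ) dispersion term moves the barrier, counted from the minimum at the reactant end of the path, by 0.5 kcal/mol, which counts as about the same. The reaction energy there comes out as a reaction energy of 38.3 kcal/mol in electronic energy between the minima at the two ends of the path at B3LYP/def2-SVP//B3LYP-D3(BJ)/def2-SVP in the gas phase.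

Now change both the functional and the basis set. This single point yields an 89.5 kcal/mol barrier in electronic energy above the minimum at the reactant end of the path at ωB97M-V/def2-TZVP//B3LYP-D3(BJ)/def2-SVP in the gas phase, and beside it stands a reaction energy of 41.0 kcal/mol in electronic energy between the minima at the two ends of the path at ωB97M-V/def2-TZVP//B3LYP-D3(BJ)/def2-SVP in the gas phase. How large is the shift against the geometry's own level? Here, in electronic energy in the gas phase, the change from B3LYP-D3(BJ)/def2-SVP to ωB97M-V/def2-TZVP//B3LYP-D3(BJ)/def2-SVP moves the barrier, counted from the minimum at the reactant end of the path, by 0.5 kcal/mol, which counts as about the same.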